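`CC(=O)[CH:2]=[N+:9]=[N-:4].COC[CH:8]=[C:5](C)C`

Two bonds to make, C2-C5 and N4-C8, and I read them off the drawing: `CC(=O)[CH:2]=[N+:9]=[N-:4].COC[CH:8]=[C:5](C)C>>COC[C@@H:8]1[N:4]=[N:9][C@@H:2](C(C)=O)[C:5]1(C)C`. As drawn, from left to right, this step is a 1,3-dipolar cycloaddition of a diazo compound to an alkene.

Now I place the atoms. C2 carries one hydrogen and the acetyl group, and it is joined to N9. N9 is the middle nitrogen of the chain and bears the formal plus charge. N4 is the end nitrogen and bears the formal minus charge. On the alkene, C8 carries one hydrogen and the methoxymethyl group. C5 carries two methyl groups. The pairing is fixed by the labels: C2 goes to C5, and N4 goes to C8. That closes a ring. I count it: C2, C5, C8, N4, N9, five atoms, two of them nitrogen. The ring as drawn holds one double bond, between N4 and N9, and the formal charges are gone. C5 ends with four carbon neighbours.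

What else changes? C5-C8 drops to a single bond. C2-N9 drops to a single bond. No bond breaks outright. The acetyl group comes through unchanged in the drawing, and so does the methoxymethyl group.

That is the drawing done. Still open: where the crest lies, how high it stands, and how the two new bonds share the way. I take those in turn, walking the path from the reactant end. Unless the sentence names something else, read every energy as electronic energy at B3LYP-D3(BJ)/def2-SVP in the gas phase and every barrier as measured from the complex of the two partners. By bond order is meant the Wiberg bond order in the IAO basis.

I look at C2 and C5, then at N4 and C8. The point at 25% of the stretch of the path in which the bonds change has an electronic energy at B3LYP-D3(BJ)/def2-SVP in the gas phase of 22.5 kcal/mol above the complex of the two partners, with 2.41 Å for C2-C5 (bond order 0.17), 2.33 Å for N4-C8 (0.18).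

Where does the transition state lie? The transition state lies at 40% of the stretch of the path in which the bonds change. There the reacting atoms form a ring of five atoms, and the carbonyl group on C2 is s-trans, its oxygen on the side of its bond to C2 away from C2-N9.

How high is that crest? The calculation gives a barrier that comes to 25.2 kcal/mol above the complex of the two partners, in electronic energy at B3LYP-D3(BJ)/def2-SVP in the gas phase. Beside it stands a barrier that comes to 26.9 kcal/mol above the complex of the two partners, in electronic energy at ωB97M-V/def2-TZVP//B3LYP-D3(BJ)/def2-SVP in the gas phase.

Which of the two new bonds has come further at the transition state? N4-C8 and C2-C5 are about equally far along at the transition state. And how far have they come? At the transition state the two forming bonds stand, on average, at 36% of their change in bond order; under 40% counts as early and over 60% as late, so it is early; the per cent of the stretch measures something else, the place on the way.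

Do C2-C5 and N4-C8 change together or one after the other? Along the path C2-C5 and N4-C8 change together. The path runs in one stage.

Now I return to C2-C5 and N4-C8 beyond the crest. The point at 100% of the stretch of the path in which the bonds change has an electronic energy at B3LYP-D3(BJ)/def2-SVP in the gas phase of 9.7 kcal/mol below the complex of the two partners, with 1.62 Å for C2-C5 (bond order 0.91), 1.61 Å for N4-C8 (0.91). The point at 100% of that stretch is not the path's end: its energy stands 6.7 kcal/mol above the minimum at the product end of the path. The step has a -16.4 kcal/mol reaction energy between the minima at the two ends of the path, in electronic energy at B3LYP-D3(BJ)/def2-SVP in the gas phase. This step's reaction energy is better taken from ωB97M-V/def2-TZVP, which on the same geometries gives -25.9 kcal/mol.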